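`Fc1ccccc1[C:1]#[N+:3][S-:4].CC(=O)[C:9]#[CH:7]`

Groups on the reacting atoms, as drawn. C1 carries a phenyl ring with a fluorine on the ring carbon next to the point of attachment. C9 carries an acetyl group, its carbonyl carbon bonded directly to C9. C7 carries a hydrogen, and neither N3 nor S4 carries any group.

Now the two molecules. In `Fc1ccccc1[C:1]#[N+:3][S-:4]` the fluorophenyl ring sits on a three-atom chain: C1 is triply bonded to N3, and N3 is singly bonded to S4, with a formal plus charge on N3 and a formal minus charge on S4. The molecule is neutral overall, and the two ends of the chain, C1 and S4, are the atoms that react. The partner `CC(=O)[C:9]#[CH:7]` is a ketone: its carbonyl carbon bears a methyl group and C9, and C9 is triply bonded to the terminal carbon C7.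

The whole change is `Fc1ccccc1[C:1]#[N+:3][S-:4].CC(=O)[C:9]#[CH:7]>>CC(=O)[c:9]1[c:1](-c2ccccc2F)[n:3][s:4][cH:7]1`. Two bonds form in this step: C1-C9 joins the carbon end of the chain to the acetyl-bearing carbon, and S4-C7 joins the sulfur end to the carbon with the hydrogen. C1-N3 and C9-C7, both triple as drawn, end up as bonds of the new ring. Nothing is drawn as breaking.

The product `CC(=O)[c:9]1[cH:7][s:4][n:3][c:1]1-c1ccccc1F` is an isothiazole, a five-membered ring of C1, N3, S4, C7 and C9 with nitrogen and sulfur bonded to each other. Going round it, C1 keeps the fluorophenyl ring and stands between N3 and C9. C9 keeps the acetyl group and stands between C1 and C7. C7 keeps its hydrogen and is bonded to S4. The fluorophenyl ring and the acetyl group end up on neighbouring ring carbons, both outside the new ring and both intact.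

A card of this reaction's class is counted over 59 reactions that we have computed ourselves, each with a path that joins its two ends; each is, as drawn, a 1,3-dipolar cycloaddition of a nitrile sulfide to an alkyne; all of them are computed here along the path that bonds the substituted carbon of the alkyne to the carbon end of the dipole, and vary in the group on the nitrile sulfide's carbon and in the group on the triple bond. At ωB97M-V/def2-TZVP//B3LYP-D3(BJ)/def2-SVP in the gas phase, all energies are electronic; a barrier counts from the separated molecules. Eight of ten barriers of the card lie between 5.0 kcal/mol and 13.3 kcal/mol; the median is 6.8 kcal/mol. Tried on its own members, each left out in turn, the median of the others misses the calculated barrier by 3.2 kcal/mol on the mean; 37% of these estimates lie within two kcal/mol. Left out in its turn, this reaction is given 7.2 kcal/mol. Calculated, the barrier is 4.3 kcal/mol. This barrier lies under the lower end of the span in which eight of ten of the card's barriers lie. The estimate came out 2.9 kcal/mol too high, a miss about as large as the card's mean error of 3.2 kcal/mol. At the saddle point, for C1-C9 the card's middle eight tenths run from 2.31 Å to 2.45 Å, the card's estimate is 2.40 Å, the calculated length 2.44 Å; for S4-C7 the card's middle eight tenths run from 2.55 Å to 2.75 Å, the card's estimate is 2.65 Å, the calculated length 2.48 Å. Judged by how far the bond changes have come, the transition state is early.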